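Start with the bonds that have to be made and broken in `CC[C:9](=[O:7])[CH2:6][B:4](OC)OC>>CC[C:9]([O:7][B:4](OC)OC)=[CH2:6]`: B4-O7 forms and B4-C6 breaks. As drawn, C6-C9 rises to a double bond and C9-O7 drops to a single bond. Boron sits on C6 in the reactant, C6 is joined to C9, and C9 carries O7, so boron has to pass from one end of that chain to the other. Its two methoxy groups stay on it, and the ethyl group stays on C9. The step drawn here, read from left to right, is a 1,3-shift of boron from carbon to oxygen in an alpha-boryl ketone.

What has to be known before anyone quotes a height for this step? How far above the reactant does the saddle point lie? Is that height a bare electronic quantity, or does it carry vibrations and temperature? Which treatment of the low modes is in use, and which standard state? Does the figure change with each of these choices, and by how much?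

A convention has to come ahead of any figure. Energies are given in electronic energy at ωB97M-V/def2-TZVP//B3LYP-D3(BJ)/def2-SVP in the gas phase, unless something else is named, and a barrier is counted from the reactant at its lowest located minimum. On that convention the calculation assigns the step a 27.7 kcal/mol barrier in electronic energy above the reactant at its lowest located minimum at ωB97M-V/def2-TZVP//B3LYP-D3(BJ)/def2-SVP in the gas phase. Nuclear motion is still missing from that figure. What does zero-point energy do to it? With zero-point energy included, the same saddle point carries a 25.7 kcal/mol barrier in electronic energy with zero-point energy above the reactant at its lowest located minimum at ωB97M-V/def2-TZVP//B3LYP-D3(BJ)/def2-SVP in the gas phase. And what of the heat content? For enthalpy, the step has a 25.5 kcal/mol barrier in enthalpy above the reactant at its lowest located minimum at ωB97M-V/def2-TZVP//B3LYP-D3(BJ)/def2-SVP in the gas phase.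

The free energy of activation is the gap in Gibbs free energy between the transition state and the reactant, the quantity that enters a rate constant through its exponential. Taken harmonically, the step shows a 26.2 kcal/mol barrier in free energy (harmonic, 1 atm) above the reactant at its lowest located minimum at ωB97M-V/def2-TZVP//B3LYP-D3(BJ)/def2-SVP in the gas phase. Does the handling of the low modes change that? Treated after Grimme, those modes give a 26.1 kcal/mol barrier in free energy (low modes after Grimme, 1 atm) above the reactant at its lowest located minimum at ωB97M-V/def2-TZVP//B3LYP-D3(BJ)/def2-SVP in the gas phase. One choice remains, the standard state. Moving the harmonic free energy to the other standard state gives a 26.2 kcal/mol barrier in free energy (harmonic, 1 M) above the reactant at its lowest located minimum at ωB97M-V/def2-TZVP//B3LYP-D3(BJ)/def2-SVP in the gas phase. Its companion with the low modes after Grimme is a 26.1 kcal/mol barrier in free energy (low modes after Grimme, 1 M) above the reactant at its lowest located minimum at ωB97M-V/def2-TZVP//B3LYP-D3(BJ)/def2-SVP in the gas phase.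

Where does the path end, once boron stands on O7 in `C=C(CC)OB(OC)OC`? The calculation finds a reaction energy of -11.3 kcal/mol in electronic energy between the minima at the two ends of the path at B3LYP-D3(BJ)/def2-SVP in the gas phase. The step has a reaction energy of -11.1 kcal/mol in electronic energy between the minima at the two ends of the path at ωB97M-V/def2-TZVP//B3LYP-D3(BJ)/def2-SVP in the gas phase.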